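Which bonds have to be made and broken in `CC(=O)[CH:6]=[N+:5]=[N-:9].C/[N:4]=[CH:8]/CCC#N>>CC(=O)[C@@H:6]1[N:5]=[N:9][N:4](C)[C@@H:8]1CCC#N`? Read the labels with me. Two bonds form, C6-C8 and N9-N4, and none is drawn as breaking outright. C6-N5 drops to a single bond, and C8-N4 drops to a single bond as well. As drawn, from left to right, this step is a 1,3-dipolar cycloaddition of a diazo compound to an imine. Partner A is `CC(=O)[CH:6]=[N+:5]=[N-:9]`, which bears N5, C6 and N9, and partner B is `C/[N:4]=[CH:8]/CCC#N`, which bears N4 and C8.

What sits on the reacting atoms? C6 carries a hydrogen and the carbonyl group, N4 carries a methyl group, and C8 carries a hydrogen and the chain that ends in the cyano group. The product is a ring of five atoms. Three things stay open for you: how far the new bonds have come at the transition state, which partner gives up electrons, and what it costs to bend each partner into shape.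

Go to the transition state now. How long are the new bonds there? The optimised structure has lengths of 2.06 Å for C6-C8 and 2.06 Å for N9-N4 at the transition state. For comparison, the finished ring has C6-C8 at 1.54 Å at the product end of the path and N9-N4 at 1.35 Å.

You need one convention for what comes next: charges are IAO charges and bond orders are Wiberg bond orders in the IAO basis, at B3LYP-D3(BJ)/def2-SVP. How far has each new bond come? C6-C8 has made 48% of its change in bond order at the transition state, and N9-N4 has made 33% of its change in bond order. The two forming bonds have made 40% of their change in bond order on average. And the bonds that the partners bring with them? The saddle point has C6-N5 with a bond order of 1.12, C8-N4 with a bond order of 1.45 and N5-N9 with a bond order of 2.33. Where does this point lie between reactant and product? The transition state is central, and the path runs in one stage.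

Which partner gives electrons? Partner A has given up 0.07 e of charge at the transition state, and partner B has taken up 0.07 e of charge at the transition state.

Now we turn to energies. The level is ωB97M-V/def2-TZVP//B3LYP-D3(BJ)/def2-SVP in the gas phase and the energies are given in free energy (low modes after Grimme, 1 atm), unless something else is named; a barrier is counted from the complex of the two partners. What does it cost to bend each partner into shape? The electronic distortion energy of partner A at B3LYP-D3(BJ)/def2-SVP in the gas phase, 30.3 kcal/mol, is larger than that of partner B, 13.8 kcal/mol. And what do you get back from the contact between them? The 30.3 kcal/mol of electronic energy to distort partner A, the 13.8 kcal/mol of electronic energy to distort partner B and the electronic interaction energy of -22.8 kcal/mol between them add up to the barrier of 21.3 kcal/mol in electronic energy above the separated molecules at B3LYP-D3(BJ)/def2-SVP in the gas phase.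

How high is the barrier you have to climb? The calculation gives a 33.3 kcal/mol barrier in free energy (low modes after Grimme, 1 atm) above the complex of the two partners at ωB97M-V/def2-TZVP//B3LYP-D3(BJ)/def2-SVP in the gas phase. Where does the step end? It closes with a reaction energy in free energy (low modes after Grimme, 1 atm) between the minima at the two ends of the path at ωB97M-V/def2-TZVP//B3LYP-D3(BJ)/def2-SVP in the gas phase that comes to -3.3 kcal/mol.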